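`O=[N+]([O-])c1ccc(C[CH2:3][C:5](=O)[CH:2]=[N+:4]=[N-:6])cc1`

Bonds to settle here: C3-C2 has to be made, C3-C5 and C2-N4 have to be broken. Drawn out with its labels, the step is `O=[N+]([O-])c1ccc(C[CH2:3][C:5](=O)[CH:2]=[N+:4]=[N-:6])cc1>>[N:6]#[N:4].O=[N+]([O-])c1ccc(C[CH2:3][CH:2]=[C:5]=O)cc1`. The step drawn here, read from left to right, is a Wolff rearrangement. Left side, one molecule: a diazo ketone. Its open chain starts at a benzene ring that carries a nitro group para to the chain, runs through an unlabelled methylene, then C3, C5 and C2, and ends in N4 and N6. C3 is a methylene carbon with two hydrogens, bonded on its other side to that unlabelled methylene. C5 is the carbonyl carbon, with its oxygen and no hydrogen. C2 carries one hydrogen and is drawn with a double bond to N4. N4 holds a formal plus charge, N6 a formal minus charge, and N4-N6 is drawn as a double bond. Right side, two separate molecules. One is dinitrogen, made of N4 and N6, with N4-N6 drawn as a triple bond and neither atom charged. The other is a ketene. C5 has two partners there, its oxygen and C2, and C5-C2 rises to a double bond. C2 has one hydrogen, with C3 as its other neighbour. The chain of the ketene reads: ring, unlabelled methylene, C3, C2, C5, oxygen, with C5 carrying no hydrogen. Both levels are run on one set of geometries, from B3LYP-D3(BJ)/def2-SVP; all energies are electronic energies in the gas phase; a reaction energy is the difference between the separate, relaxed molecules of the two sides. This step's reaction energy reads -20.5 kcal/mol at B3LYP-D3(BJ)/def2-SVP and -26.5 kcal/mol at B3LYP-D3(BJ)/def2-TZVP: the reaction energy shifts by -6.0 kcal/mol. In this class, with 110 steps counted, the median shift is -5.9 kcal/mol, with eight of ten between -6.4 kcal/mol and -5.3 kcal/mol; this step, one of those counted, lies inside that span. On a further step of the class, take 5.9 kcal/mol off its reaction energy at B3LYP-D3(BJ)/def2-SVP to estimate the one at B3LYP-D3(BJ)/def2-TZVP, usually to within 0.6 kcal/mol, as far as that span reaches from the median; it is the shift's spread that the margin measures: how near either level comes to the true value is another matter. Worked on this step, -20.5 kcal/mol less 5.9 kcal/mol makes -26.4 kcal/mol; at B3LYP-D3(BJ)/def2-TZVP the calculation gives -26.5 kcal/mol; the difference, 0.1 kcal/mol, is inside the margin.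

How often such an estimate holds was counted on some computed cases of the class; for further cases it may hold less often.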